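The step to examine is `FC(F)(F)/[CH:6]=[CH:9]/[CH:5]=[CH2:3].CO/[CH:2]=[CH:4]/C=O>>CO[C@H:2]1[C@@H:6](C(F)(F)F)[CH:9]=[CH:5][CH2:3][C@@H:4]1C=O`. A trifluoromethyl group sits on C6, one end of the chain C6, C9, C5, C3, and the other end, C3, is a methylene. In the second molecule, a methoxy group sits on C2 and a formyl group sits on its neighbour C4. The step drawn here, read from left to right, is a Diels-Alder reaction. The bonds C3-C4 and C6-C2 form. C5-C9 rises to a double bond, while C3-C5, C9-C6 and C4-C2 each drop to a single bond. The saddle point of this path is exo, with the reacting atoms in a ring of six.

The forecaster reasoned that the methoxy group and the aldehyde would pull against each other on one alkene, leaving the dienophile only moderately activated. It expected the trifluoromethyl group to lower the nucleophilicity of the diene. The forecaster argued that placing C2 against C6 should raise the barrier noticeably. The forecaster reasoned that converting two pi bonds into two sigma bonds should be strongly exothermic, and that three adjacent ring substituents should temper this slightly.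

The setting, unless another is named: electronic energy, ωB97M-V/def2-TZVP//B3LYP-D3(BJ)/def2-SVP, the gas phase, with a barrier measured from the separated molecules. How high is the barrier? The calculation finds a 25.2 kcal/mol barrier above the separated molecules, in electronic energy at ωB97M-V/def2-TZVP//B3LYP-D3(BJ)/def2-SVP in the gas phase. The blind forecast of 23.0 kcal/mol for the barrier in electronic energy above the separated molecules at ωB97M-V/def2-TZVP//B3LYP-D3(BJ)/def2-SVP in the gas phase lies 2.2 kcal/mol under the calculated value.

That figure is one of several for the same saddle point. Zero-point energy brings a 26.6 kcal/mol barrier above the separated molecules, in electronic energy with zero-point energy at ωB97M-V/def2-TZVP//B3LYP-D3(BJ)/def2-SVP in the gas phase. Next comes a 25.9 kcal/mol barrier above the separated molecules, in enthalpy at ωB97M-V/def2-TZVP//B3LYP-D3(BJ)/def2-SVP in the gas phase. The free energy of activation is the free-energy difference between the saddle point and the separated molecules, the quantity that enters the rate of the step. The harmonic treatment gives a 40.2 kcal/mol barrier above the separated molecules, in free energy (harmonic, 1 atm) at ωB97M-V/def2-TZVP//B3LYP-D3(BJ)/def2-SVP in the gas phase. With the low modes treated after Grimme, the calculation has a 40.9 kcal/mol barrier above the separated molecules, in free energy (low modes after Grimme, 1 atm) at ωB97M-V/def2-TZVP//B3LYP-D3(BJ)/def2-SVP in the gas phase. The choice of standard state is the last step in this series. Its harmonic entry is a 38.3 kcal/mol barrier above the separated molecules, in free energy (harmonic, 1 M) at ωB97M-V/def2-TZVP//B3LYP-D3(BJ)/def2-SVP in the gas phase, and its low-mode entry is a 39.0 kcal/mol barrier above the separated molecules, in free energy (low modes after Grimme, 1 M) at ωB97M-V/def2-TZVP//B3LYP-D3(BJ)/def2-SVP in the gas phase.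

The level of theory can be varied as well. Keeping the structures of the saddle point and of the minima on both sides as B3LYP-D3(BJ)/def2-SVP gave them, the barrier in electronic energy above the separated molecules in the gas phase is 17.8 kcal/mol at B3LYP-D3(BJ)/def2-SVP, 29.1 kcal/mol at B3LYP/6-31G(d), 22.2 kcal/mol at M06-2X/6-311+G(d,p), 24.5 kcal/mol at M06-2X/def2-TZVP and 25.2 kcal/mol at ωB97M-V/def2-TZVP. Taking the levels one at a time, going from B3LYP-D3(BJ)/def2-SVP to B3LYP/6-31G(d)//B3LYP-D3(BJ)/def2-SVP, in electronic energy in the gas phase, raises the barrier, counted from the separated molecules, by 11.3 kcal/mol. Then, going from B3LYP-D3(BJ)/def2-SVP to M06-2X/6-311+G(d,p)//B3LYP-D3(BJ)/def2-SVP, in electronic energy in the gas phase, raises the barrier, counted from the separated molecules, by 4.4 kcal/mol. Finally, going from B3LYP-D3(BJ)/def2-SVP to M06-2X/def2-TZVP//B3LYP-D3(BJ)/def2-SVP, in electronic energy in the gas phase, raises the barrier, counted from the separated molecules, by 6.7 kcal/mol.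

What remains is where the step leads. The step ends with a -36.8 kcal/mol reaction energy between the separate, relaxed molecules of the two sides, in electronic energy at ωB97M-V/def2-TZVP//B3LYP-D3(BJ)/def2-SVP in the gas phase. The path itself has a -28.8 kcal/mol reaction energy between the minima at the two ends of the path, in electronic energy at ωB97M-V/def2-TZVP//B3LYP-D3(BJ)/def2-SVP in the gas phase. The geometry's own level has a -23.6 kcal/mol reaction energy between the minima at the two ends of the path, in electronic energy at B3LYP-D3(BJ)/def2-SVP in the gas phase. The blind forecast of -36.0 kcal/mol for the reaction energy in electronic energy between the separate, relaxed molecules of the two sides at ωB97M-V/def2-TZVP//B3LYP-D3(BJ)/def2-SVP in the gas phase lies 0.8 kcal/mol over the calculated value and counts as a hit.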